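I start with the drawing: `C[N-:6][N+:5]#[C:9]c1ccc(Cl)cc1.CS(=O)(=O)[C:1]#[N:4]>>CS(=O)(=O)[c:1]1[n:6](C)[n:5][c:9](-c2ccc(Cl)cc2)[n:4]1`. I read the groups on the reacting atoms. N6 carries a methyl group and the formal negative charge. N5 has the formal positive charge and a triple bond to C9. C9 bears the chlorophenyl ring. C1 bears the methylsulfonyl group and has a triple bond to N4. Partner A is `C[N-:6][N+:5]#[C:9]c1ccc(Cl)cc1`, which bears N5, N6 and C9, and partner B is `CS(=O)(=O)[C:1]#[N:4]`, which bears C1 and N4. As drawn, from left to right, this step is a 1,3-dipolar cycloaddition of a nitrile imine to a cyano group.

The product is a five-membered ring. In that ring, N6 keeps its methyl group, C9 its chlorophenyl ring and C1 its methylsulfonyl group. I need two new bonds: C9-N4 and N6-C1. I see no bond that the drawing breaks. I now have my questions. How long is each new bond at the saddle point? Which partner gives electrons? How high is the climb, and where does the step end?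

I go to the saddle point. It has a single imaginary frequency of 166i cm-1. The optimised structure shows lengths of 2.51 Å for C9-N4 and 2.13 Å for N6-C1 at the transition state. I need bond orders now. The charges are IAO charges and the bond orders are of Wiberg's kind, in the IAO basis. How far has each new bond come? C9-N4 stands at 9% of its change in bond order at the transition state. N6-C1 stands at 17% of its change in bond order. The two multiple bonds of the partners carry a C9-N5 bond order of 2.16 and an N4-C1 bond order of 2.64. I place the saddle point on the path: this is an early transition state.

Next I settle the electrons. Which way does charge go? Partner A has given up 0.22 e of charge at the transition state. I check the orbitals as well. In the calculation, the gap from the HOMO of partner A to the LUMO of partner B at B3LYP-D3(BJ)/def2-SVP, 4.1 eV, is smaller than the gap from the HOMO of partner B to the LUMO of partner A at B3LYP-D3(BJ)/def2-SVP, 7.8 eV.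

Now I come to the energy. Here the level is B3LYP-D3(BJ)/def2-SVP in the gas phase, energies are told in electronic energy and a barrier is measured from the complex of the two partners, save where something else is named. The climb comes out as a 2.4 kcal/mol barrier at B3LYP-D3(BJ)/def2-SVP in the gas phase, in electronic energy, above the complex of the two partners. Where does the step end? The path closes with a -87.5 kcal/mol reaction energy at B3LYP-D3(BJ)/def2-SVP in the gas phase, in electronic energy, between the minima at the two ends of the path.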